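Let us start with what the forecaster has in front of it, and what it lacks. It has the drawn reactant `[H]/[N:8]=[CH:2]/[C:4](C)(C)[C:1]([CH3:3])=[O:6]`, the two products `[C-]#[O+]` and `CNC=C(C)C`, and the bonds that change. It has no geometry, no energy and no bond order from any calculation.

We read the drawing ourselves. The acetyl methyl carbon C3 is attached to the carbonyl carbon C1, and C1 is attached to the quaternary carbon C4, which bears two methyl groups and the imine carbon C2. C3-N8 forms. C3-C1 breaks and C4-C1 breaks, so C1 and O6 leave as a molecule of their own. C2-N8 drops to a single bond, C4-C2 rises to a double bond and C1-O6 rises to a triple bond. The atoms C3, C1, C4, C2 and N8 close a five-membered ring at the saddle point, with O6 outside it.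

Now the forecast. The forecaster reasoned that a methyl group should migrate poorly across such a ring, since it would have to pass through a roughly pentacoordinate, inverted arrangement. It reasoned that two sigma bonds would be breaking against a single one forming. In the forecaster's view the imine nitrogen would be a weak nucleophile in a neutral closed-shell path. The forecaster thought that the two methyl groups on C4 would give no electronic help. It reasoned that the gain from releasing the small fragment and from conjugation in the amine product would arrive mostly past the saddle point, so it expected a very high barrier, above those of ordinary pericyclic steps. For the geometry, the forecaster pictured the methyl transfer as roughly midway, with C3 expected to sit between C1 and N8. The forecaster expected the breaking bond to C1 to be somewhat longer than the forming bond to N8, because it thought the old bond should stretch before nitrogen could bind. From that geometry the forecaster concluded that the saddle point would be central.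

We turn to the optimised saddle point, which carries a single imaginary frequency of 570i cm-1. Where is the migrating methyl carbon relative to nitrogen? The structure has C3-N8 at 2.17 Å at the transition state, against C3-N8 at 1.46 Å at the product end of the path. The blind forecast of 2.10 Å for C3-N8 at the transition state is 0.07 Å shorter than the calculated value and counts as a hit.

On the other side of C3 stands the carbonyl carbon. That bond starts with C3-C1 at 1.51 Å at the reactant end of the path and we find C3-C1 at 2.25 Å at the transition state. For this distance, the forecast of 2.15 Å for C3-C1 is 0.10 Å shorter than the calculated value and counts as a hit.

The third bond of the set joins the carbonyl carbon to the quaternary carbon, and here C3-C1 at the transition state, 2.25 Å, is longer than C4-C1, 2.18 Å.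

How far has each bond come? A word on definitions: the bond orders are of Wiberg's kind, in the IAO basis and the charges are IAO charges, at B3LYP-D3(BJ)/def2-SVP. By that count, C3-N8 has made 42% of its change in bond order at the transition state, while C3-C1 has made 65% of its change in bond order. For the bond to the quaternary carbon, C4-C1 has made 69% of its change in bond order. Over the set, the three forming and breaking bonds have made 58% of their change in bond order on average. As to where on the path the saddle point lies, the blind forecast that the transition state would be central holds: this is a central transition state.

That leaves the height. Our convention: energies are given in electronic energy at ωB97M-V/def2-TZVP//B3LYP-D3(BJ)/def2-SVP in the gas phase, unless something else is named, and a barrier is counted from the minimum at the reactant end of the path. The products come out with a reaction energy of 16.1 kcal/mol in electronic energy between the minima at the two ends of the path at ωB97M-V/def2-TZVP//B3LYP-D3(BJ)/def2-SVP in the gas phase. At the level of the geometry itself we obtain an 88.2 kcal/mol barrier in electronic energy above the minimum at the reactant end of the path at B3LYP-D3(BJ)/def2-SVP in the gas phase. A second functional on the same structures yields a 92.1 kcal/mol barrier in electronic energy above the minimum at the reactant end of the path at M06-2X/def2-TZVP//B3LYP-D3(BJ)/def2-SVP in the gas phase. The reference value on our board is a 93.7 kcal/mol barrier in electronic energy above the minimum at the reactant end of the path at ωB97M-V/def2-TZVP//B3LYP-D3(BJ)/def2-SVP in the gas phase. Set against this number, the blind forecast of 63.0 kcal/mol for the barrier in electronic energy above the minimum at the reactant end of the path at ωB97M-V/def2-TZVP//B3LYP-D3(BJ)/def2-SVP in the gas phase lies 30.7 kcal/mol under the calculated value.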